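Bonds first, and here is the whole step to work from: `[CoH:4]<-1(<-[C-:3]#[O+])(<-[C-]#[O+])(<-[C-]#[O+])<-[CH:1]([C@@H]2[C@H]([C@@H](O)[C@@H](O2)n2cnc3c2nc(Cl)nc3NOC)O)=[CH2:5]1>>[Co:4]([C@@H:1]([CH3:5])[C@@H]1[C@H]([C@H]([C@H](n2c3c(nc2)c(nc(Cl)n3)NOC)O1)O)O)(<-[C-]#[O+])(<-[C-]#[O+])<-[C-:3]#[O+]`. C5-H4 forms, and Co4-H4 and Co4-C5 pass into an agostic contact. The step is an insertion of an alkene into a cobalt-hydrogen bond that gives the branched alkyl. Now for the substituent: C1 of the alkene carries a furanose ring, and that ring holds hydroxyl groups and a purine with a chlorine and a methoxyamino group on it. The neural network potential OrbMol v2 gave both geometries and energies; OrbMol v2 approximates ωB97M-V/def2-TZVPD; a small network taught at this level on like steps corrected both geometries and energies. Arrows mark atoms through which ligands lend electrons to the metal, and arrows from neighbouring carbons stand together for one side-on hold. What sits on the metal? In the starting complex Co4 holds three carbon monoxide ligands, along with H4 and the alkene C1-C5. In the final drawing C1 is bonded to Co4 and to the furanose ring, and C5 is a methyl group that includes H4.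

Some things stay open in the drawing, so I'll ask them one at a time. What spin state applies here? The complex was taken as a singlet throughout. How does the alkene sit before the step begins? At the start the alkene is already lined up with the bond from Co4 to H4. Where are the carbonyl ligands relative to H4? At the start C3 stands opposite H4 on Co4. Were other ligand arrangements tried? Forms with the ligands rearranged were not computed. Does the metal let go of H4 and C5 completely? Though it is not drawn, at the end H4 and C5 are still held by Co4, an agostic contact.

On to the shape, starting with the atoms around H4. Co4-H4 measures 1.50 Å at the top of the barrier, against 1.48 Å in the starting form and 1.76 Å in the final form. C5-H4 is 1.66 Å at the top of the barrier and 1.16 Å in the final form, and the angle Co4-H4-C5 measures 85° at the top of the barrier. Co4-C5 measures 2.13 Å at the top of the barrier, against 2.21 Å in the starting form and 2.22 Å in the final form. Next come the alkene carbons. At the top of the barrier C1-C5 comes to 1.40 Å; it is 1.36 Å in the starting form and 1.50 Å in the final form. At the top of the barrier Co4-C1 is 2.08 Å, in the final form 1.96 Å. The carbonyl carbon C3 stays bonded to the metal all the way through. Co4-C3 stands at 1.79 Å at the top of the barrier, against 1.80 Å in the starting form and 1.76 Å in the final form.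

Last come the energies. The zero is the first minimum, in gas-phase electronic energy. The step passes over a 2.4 kcal/mol barrier. The barrier belongs to a single starting conformer. The second minimum sits 5.3 kcal/mol below the first. Two notes to self before I reuse these figures. One barrier of the step, forward or back, lies near the error of the method. Electronic energies contain no zero-point energy, and a hydrogen moves in this step.

The calculation did not choose which carbon ends on cobalt; the drawing set it.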